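The bonds to be made in `C1CC1[N+:7](=[CH2:3])[O-:6].C1COC([C:5]#[CH:1])O1>>C1COC([C:5]2=[CH:1][CH2:3][N:7](C3CC3)[O:6]2)O1` are C3-C1 and O6-C5. As drawn, from left to right, this step is a 1,3-dipolar cycloaddition of a nitrone to an alkyne. In the same step, C3-N7 drops to a single bond and C1-C5 drops to a double bond. The nitrone `[CH2:3]=[N+:7]([O-:6])C1CC1` carries its positive formal charge on N7, which also bears a cyclopropyl group and O6, the atom with the negative formal charge; C3, at the other end of the double bond to N7, is a methylene carbon. The alkyne `[CH:1]#[C:5]C1OCCO1` is terminal: C1 bears a hydrogen, and C5 bears a saturated five-membered ring of two oxygens and three carbons, attached through the carbon that lies between the two oxygens. New in `[CH:1]1=[C:5](C2OCCO2)[O:6][N:7](C2CC2)[CH2:3]1` is a five-membered ring made up of C1, C3, N7, O6 and C5, with a neutral nitrogen at N7: C3 is now a methylene link between N7 and C1, and C5 now bears O6 beside its acetal ring. Counted from the complex of the two partners: electronic energies, gas phase, geometries from B3LYP-D3(BJ)/def2-SVP throughout. The barrier of this step: 17.0 kcal/mol at M06-2X/def2-TZVP; 16.1 kcal/mol at ωB97M-V/def2-TZVP; the move, -0.9 kcal/mol. In its class 55 steps are computed alike, median move -1.4 kcal/mol; the middle eight tenths reach from -2.1 kcal/mol to -1.0 kcal/mol: this step lies over the upper end of that span. Take what M06-2X/def2-TZVP gives for the barrier of a next step computed alike, add the class's median, and the result estimates the ωB97M-V/def2-TZVP barrier within an allowance of 0.7 kcal/mol: eight of ten or more of the counted steps lay inside. The bare distance between this step's two barriers is 0.9 kcal/mol; the median puts the sum at 15.6 kcal/mol, a distance of 0.5 kcal/mol: within the allowance; the allowance is the longer of the span's two sides from the median, so a step beyond the end nearer the median can still lie within the allowance. The 55 steps counted include this step.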